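`CC(=O)c1ccc([C@H:8]2[CH:6]=[CH:9][CH2:2][O:4][S@@:5]2=O)cc1`

Start with the ring as drawn. C8 carries an aryl ring with an acetyl group para to it, and C8 is bonded to S5. S5 bears a doubly bonded oxygen and is singly bonded to O4. O4 is bonded to the methylene carbon C2. C2 is joined to C9, C9 is double-bonded to C6, and C6 is bonded to C8. That makes a six-membered ring with the aryl group on the carbon next to sulfur.

The step as drawn: `CC(=O)c1ccc([C@H:8]2[CH:6]=[CH:9][CH2:2][O:4][S@@:5]2=O)cc1>>CC(=O)c1ccc(/[CH:8]=[CH:6]/[CH:9]=[CH2:2])cc1.O=[S:5]=[O:4]`.

As drawn, from left to right, this step is a retro-hetero-Diels-Alder loss of sulfur dioxide from a sultine to a diene.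

Reading the two sides: C8-S5 breaks and C2-O4 breaks. C8-C6 rises to a double bond, C9-C2 rises to a double bond, and C6-C9 drops to a single bond. O4-S5 gains double-bond character, and that fragment leaves as sulfur dioxide.

What should that cost? The forecaster reasoned that the carbon-sulfur bond at benzylic C8 was the weaker of the two breaking bonds. The aryl group should stabilize the partial radical or cationic character at C8. The acetyl group should keep the aryl ring from donating strongly, so that help should stay mild. The forecaster concluded that the ring should lose sulfur dioxide readily. The forecaster judged the ring a weakly bound adduct, and it expected the fragmentation to be uphill by a modest amount. Conjugation of the new diene with the aryl ring should reduce that cost somewhat.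

Now the energies. Convention for these notes: barriers are counted from the reactant at its lowest located minimum; unless something else is named they are given in electronic energy, in the gas phase, at ωB97M-V/def2-TZVP//B3LYP-D3(BJ)/def2-SVP.

The calculation gives a barrier of 25.4 kcal/mol in electronic energy above the reactant at its lowest located minimum at ωB97M-V/def2-TZVP//B3LYP-D3(BJ)/def2-SVP in the gas phase.

On the height of the saddle point, the blind forecast of 19.0 kcal/mol for the barrier in electronic energy above the reactant at its lowest located minimum at ωB97M-V/def2-TZVP//B3LYP-D3(BJ)/def2-SVP in the gas phase came out 6.4 kcal/mol too low.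

The minimum at the reactant end of the path is a second starting point. Counted from there, the path shows a barrier of 22.4 kcal/mol in electronic energy above the minimum at the reactant end of the path at ωB97M-V/def2-TZVP//B3LYP-D3(BJ)/def2-SVP in the gas phase.

Next, the level of theory. Keeping the structures of the saddle point and of the minima on both sides as B3LYP-D3(BJ)/def2-SVP gave them, the barrier in electronic energy above the reactant at its lowest located minimum in the gas phase is 17.3 kcal/mol at B3LYP-D3(BJ)/def2-SVP, 16.0 kcal/mol at B3LYP/6-31G(d), 16.8 kcal/mol at B3LYP-D3(BJ)/6-31G(d), 24.6 kcal/mol at M06-2X/def2-TZVP and 25.4 kcal/mol at ωB97M-V/def2-TZVP.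

Now each shift, one at a time.

In electronic energy in the gas phase, the change from B3LYP-D3(BJ)/def2-SVP to B3LYP/6-31G(d)//B3LYP-D3(BJ)/def2-SVP lowers the barrier, counted from the reactant at its lowest located minimum, by 1.3 kcal/mol.

In electronic energy in the gas phase, the change from B3LYP-D3(BJ)/def2-SVP to B3LYP-D3(BJ)/6-31G(d)//B3LYP-D3(BJ)/def2-SVP moves the barrier, counted from the reactant at its lowest located minimum, by 0.5 kcal/mol, which counts as about the same.

In electronic energy in the gas phase, the change from B3LYP-D3(BJ)/def2-SVP to M06-2X/def2-TZVP//B3LYP-D3(BJ)/def2-SVP raises the barrier, counted from the reactant at its lowest located minimum, by 7.4 kcal/mol.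

Last, where the step leads.

The fragmentation shows a reaction energy of 6.0 kcal/mol in electronic energy between the separate, relaxed molecules of the two sides at ωB97M-V/def2-TZVP//B3LYP-D3(BJ)/def2-SVP in the gas phase.

The blind forecast of 6.0 kcal/mol for the reaction energy in electronic energy between the separate, relaxed molecules of the two sides at ωB97M-V/def2-TZVP//B3LYP-D3(BJ)/def2-SVP in the gas phase came out exactly right, which counts as a hit.

The path shows a reaction energy of 0.7 kcal/mol in electronic energy between the minima at the two ends of the path at ωB97M-V/def2-TZVP//B3LYP-D3(BJ)/def2-SVP in the gas phase.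

It also shows a reaction energy of 2.2 kcal/mol in electronic energy between the minima at the two ends of the path at B3LYP-D3(BJ)/def2-SVP in the gas phase.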